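The groups on the reacting atoms can be read off the drawing: `C#C/[C:6](=[N:9]/[CH3:1])[N:7](C)C>>C#C[C:6]#[N:9].C[N:7](C)[CH3:1]`. In this step a carbon-nitrogen bond forms, two carbon-nitrogen bonds break and a carbon-nitrogen double bond becomes a triple bond; the steps of its class, steps that start from one molecule, taken from a public data set and computed anew, all share this pattern of bonds between the same elements. The class takes in which changing bonds share an atom and leaves out all else in a structure; in size the members go up to 9 non-hydrogen atoms. The reactant is an amidine with no ring and no formal charge. Its central carbon, C6, carries an ethynyl group, a double bond to N9 and a single bond to N7. N9 bears one methyl group, whose carbon is C1, and this nitrogen has no other substituent. N7 is the nitrogen of a dimethylamino group and carries two methyl groups of its own. Four atoms take part in the step: C1, N7, C6 and N9. The methyl group on N9 passes to N7, where C1-N9 breaks and C1-N7 forms. N7-C6 breaks in the same step. At the saddle point the reacting atoms form a ring of four atoms, joined in the order C1, N7, C6, N9. One molecule gives two. The first product is a nitrile, in which C6-N9 is a triple bond, C6 bears the ethynyl group and N9 bears nothing beyond C6. The second product is trimethylamine, in which N7 bears C1 as its third methyl group. The geometries come from B3LYP-D3(BJ)/def2-SVP; the barriers, electronic energies in the gas phase, count from the minimum at the reactant end of the path. 82.0 kcal/mol at B3LYP/def2-SVP, 80.6 kcal/mol at B3LYP-D3(BJ)/def2-SVP: this step's barrier moves by -1.4 kcal/mol between the two. Among the 36 steps of its class computed alike the median move is -0.8 kcal/mol; between -1.7 kcal/mol and -0.1 kcal/mol lie eight of ten: this step lies inside that span. A median move of -0.8 kcal/mol is less than the scatter around it: the allowance counts for more than the median; the barrier at B3LYP-D3(BJ)/def2-SVP of a next step computed alike is estimated by its barrier at B3LYP/def2-SVP with the class's median added, give or take 0.9 kcal/mol: in the class itself that held for eight of ten or more of the steps. 1.4 kcal/mol is this step's miss with nothing added, 0.6 kcal/mol its miss with the median added (82.0 kcal/mol gives 81.2 kcal/mol, against 80.6 kcal/mol at B3LYP-D3(BJ)/def2-SVP); the second is within the allowance. This step belongs to the 36 steps counted.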